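`CC(C)/[CH:8]=[S+:6]/[O-:9].CC/[CH:3]=[CH:7]/C>>CC[C@@H:3]1[C@@H:8](C(C)C)[S:6][O:9][C@H:7]1C`

`CC(C)/[CH:8]=[S+:6]/[O-:9].C/[CH:7]=[CH:3]/C(F)(F)F>>CC(C)[C@H:8]1[S:6][O:9][C@@H:7](C)[C@@H:3]1C(F)(F)F`

The two reactions drawn here belong to one class: read from left to right, each is a 1,3-dipolar cycloaddition of a sulfine (a thiocarbonyl oxide) to an alkene.

Both reactions share one dipole, the sulfine, and the reacting atoms carry the same labels throughout. In this sulfine, C8 bears an isopropyl group and one hydrogen and is double-bonded to S6. S6 carries a formal positive charge and is joined to O9, which carries a formal negative charge. The alkene partner in each reaction has a C3-C7 double bond with a methyl group on C7. In the ethyl member this alkene is a pentene, and in the trifluoromethyl member it is a trifluorobutene. The new bond C8-C3 forms at one end of the dipole, and the new bond O9-C7 forms at the other. C8-S6 drops to a single bond, and C3-C7 drops to a single bond. No bond is drawn as breaking. The one group that is changed stands on C3: an ethyl group in the ethyl member and a trifluoromethyl group in the trifluoromethyl member. It sits directly on a reacting atom, one that gains a bond to C8. Each product is a neutral, saturated five-membered ring, running C3, C8, S6, O9, C7 and back to C3, with sulfur and oxygen as neighbours.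

Either member's barrier starts from the separated molecules; no structure is optimised anew in the solvent model: the geometries are the gas-phase ones; at 1.0 kcal/mol or less a gap counts as too close to call; the numbers compared are electronic energies at B3LYP-D3(BJ)/def2-SVP. The ethyl member's barrier stands at 8.1 kcal/mol and the trifluoromethyl member's at 5.8 kcal/mol in the gas phase: the two lie 2.3 kcal/mol apart, and the trifluoromethyl member has the lower barrier. The barriers in a conductor-like polarizable continuum model of acetonitrile are 9.5 kcal/mol for the ethyl member and 8.7 kcal/mol for the trifluoromethyl member, a gap of 0.8 kcal/mol: too close to call. Going from the gas phase to the conductor-like model of acetonitrile, the barrier of the ethyl member moves by +1.4 kcal/mol, that of the trifluoromethyl member by +2.9 kcal/mol; taken as the trifluoromethyl member's barrier less the ethyl member's, the gap is -2.3 kcal/mol in the gas phase and -0.8 kcal/mol in the conductor-like model of acetonitrile, a move of 1.5 kcal/mol. Among 436 counted pairs that 356 reactions of the class form, by size, the median move is 2.2 kcal/mol for a barrier and 0.7 kcal/mol for a gap, and eight gaps of ten move by 1.1 kcal/mol or less; where the gap is called in the gas phase, in 297 pairs, the order holds in the conductor-like model of acetonitrile in 252, turns in none and is too close to call in 45; the count holds this pair too. Where a further pair of the class comes in, carry the gap over from the gas phase to the conductor-like model of acetonitrile unchanged and allow 1.1 kcal/mol, which covers eight cases of ten; a single barrier is another matter: its median move, 2.2 kcal/mol, is at least twice the gap's, 0.7 kcal/mol; none of these numbers says how accurate the continuum model is. Here the gap moves by 1.5 kcal/mol and so lies beyond the 1.1 kcal/mol that eight of ten keep; and the order that is called in the gas phase cannot be called in the conductor-like model of acetonitrile.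

How often such an estimate holds was counted on some computed cases of the class; for further cases it may hold less often.

The def2-SVP basis is too small for the bonds of oxidised sulfur. B3LYP-D3(BJ)/def2-SVP puts the gas-phase barriers too low: on the same geometries ωB97M-V/def2-TZVP gives 18.7 kcal/mol for the ethyl member and 17.6 kcal/mol for the trifluoromethyl member.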